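The drawing to read from is `CC[C:3](C)=[C:4]=O.C1C[CH:5]=[CH:8]1>>CC[C@:3]1(C)[C:4](=O)[C@@H:8]2CC[C@H:5]12`.

As drawn, from left to right, this step is a [2+2] cycloaddition of a ketene with an alkene to a cyclobutanone.

Which groups sit on the reacting atoms of the first molecule? In `CC[C:3](C)=[C:4]=O`, C3 bears an ethyl group and a methyl group and is joined by a double bond to C4, and C4 carries the oxygen through a second double bond.

And on its partner? `[CH:5]1=[CH:8]CC1` is a four-membered carbon ring with a double bond between C5 and C8. Each of these two carbons bears one hydrogen, and the other two ring atoms are methylene groups.

What stands on the product side? `CC[C@:3]1(C)[C:4](=O)[C@@H:8]2CC[C@@H:5]21` is a single molecule in which two four-membered rings share the C8-C5 bond. One of them is the cyclobutanone ring, made up of C3, C4, C8 and C5, with C4 as its carbonyl carbon.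

Which bonds are new, and which are gone? Two bonds form, C3-C5 and C4-C8, each joining a carbon of the ketene to a carbon of the alkene. One double bond is gone from each molecule: C3-C4 drops to a single bond, and C8-C5 drops to a single bond.

What does the drawing add at these atoms? C3 has no hydrogen on it and is a stereocentre in the product, as are C5 and C8, and the drawing fixes the configuration of all three.

The geometries, the harmonic frequencies and the energies all come from one level, B3LYP-D3(BJ)/def2-SVP in the gas phase; throughout this class two molecules become one; both reaction energies are differences between the separate, relaxed molecules of the two sides, product side less reactant side.

A correction of +4.2 kcal/mol leads from this step's reaction energy of -33.2 kcal/mol in electronic energy to -29.0 kcal/mol with zero-point energy.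

Every vibration keeps some energy even at absolute zero, its zero-point energy; one molecule made from two has more vibrations than the two had together.

Class aside, over 22,029 computed steps in which two molecules become one, none larger than 28 non-hydrogen atoms, the median correction is +4.5 kcal/mol, four in five from +3.4 kcal/mol to +5.6 kcal/mol; for a step whose class is not counted, that gives: electronic reaction energy plus 4.5 kcal/mol, margin 1.1 kcal/mol. That margin comes from the classes counted, most of them cycloadditions, and holds less often outside them.

In this class by itself 85 steps are counted: a median correction of +4.1 kcal/mol, with four in five from +3.5 kcal/mol to +5.0 kcal/mol; the step told here stands inside that range.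

Knowing the class sharpens the estimate: add 4.1 kcal/mol to the electronic reaction energy of a further step to reach the one with zero-point energy, margin 0.9 kcal/mol (how far that range reaches from its median); such a margin covers the correction alone and says nothing of how accurate either reaction energy is.

For this step the coarser estimate is -28.7 kcal/mol, the computed value -29.0 kcal/mol: 0.3 kcal/mol away, inside the coarser rule's margin of 1.1 kcal/mol.

Worked with the class's median, -33.2 kcal/mol plus 4.1 kcal/mol comes to -29.1 kcal/mol, 0.1 kcal/mol from the computed -29.0 kcal/mol, inside the class's margin of 0.9 kcal/mol; here the class's rule comes nearer.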